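We begin with what stays put on both sides of the step: the lactam ring fused to the sulfur ring, the geminal methyl groups beside the sulfur, and the triazole with its pyridyl group. Here is the step on the board: `[Au+:2]<-1(<-[P:3](C(C)(C)C)(c2c(-c3ccccc3)cccc2)C(C)(C)C)<-[C:5](CN[C:4](=[O:6])[C@@H]2N3[C@@H]([C@H](n4nnc(c4)-c4ccccn4)C3=O)SC2(C)C)#[CH:1]1>>[Au:2](<-[P:3](c1ccccc1-c1ccccc1)(C(C)(C)C)C(C)(C)C)/[CH:1]=[C:5]1/[O:6][C:4](=[NH+]C1)[C@H]1C(C)(C)S[C@H]2N1C([C@H]2n1nnc(c1)-c1ncccc1)=O`.

What happens here is the attack of an amide oxygen on an alkyne bound to gold. We leave the fused frame alone and look at the metal. At the start Au2 bears a biphenylyl di-tert-butylphosphine. Its other partner is the terminal alkyne C1-C5. OrbMol v2 (a neural network potential) gave the energies and coordinates. An arrow in the drawing marks a ligand atom that lends electrons to the metal, and arrows from neighbouring carbons stand together for one side-on hold. From C5 a methylene leads through the amide nitrogen to C4, and C4 bears O6. As the drawing has it, C5-O6 forms, and Au2-C5 breaks. At the end we find a ring of C5, O6, C4, that nitrogen and the methylene, with Au2 on C1. The whole is a cation with one charge, treated without a counterion.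

The forecaster saw the structures, the type of step, the method and a remark on the start, and no number. The forecaster read the gold centre, under its electron-rich phosphine, as a strong but not extreme activator, with the alkyne already polarised, C5 carrying the positive character and C1 keeping the firmer hold on the metal. The forecaster judged amide oxygen O6 a good nucleophile entering a favourable exo closure, which argued for little intrinsic cost. It reasoned that costs remained all the same: the amide had to rotate into place, and contacts of the cation with the carbonyl groups or the pyridyl triazole in the first minimum were partly lost on closure. The tert-butyl groups and the biphenyl ring shielded gold, but the forecaster had the oxygen arriving anti to the metal and counted them for little. For the end, the forecaster weighed a new carbon-oxygen sigma bond and a strong gold-vinyl bond against a lost alkyne pi bond, with the charge spread over the protonated oxazoline ring, and called the step clearly downhill, tempered by lost amide resonance and ring strain. The saddle point was placed early to middling, with gold slipped towards C1.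

Now we put the computed path on the board. OrbMol v2 imitates ωB97M-V/def2-TZVPD; a small network trained at this level on like steps corrected the electronic energies. We write the energies down first. Counting starts at the first minimum, with gas-phase electronic energy. The path climbs over a barrier of 15.5 kcal/mol. The path started from one starting conformer. The end lies 2.1 kcal/mol above the start. On the barrier the forecaster said 10.0 kcal/mol, which is 5.5 kcal/mol too low. On the end minus the start the forecaster named -15.0 kcal/mol, which is 17.1 kcal/mol too low.

Next we follow the new bond. C5-O6 passes from 2.07 Å at the saddle point to 1.48 Å at the end. For C5-O6 in the transition state the guess was 2.03 Å, 0.04 Å too short. Now we turn to the gold. At the start Au2-C5 is 2.35 Å, at the transition state 2.69 Å, at the end 2.99 Å. On Au2-C5 in the transition state the forecaster said 2.75 Å, which is 0.06 Å too long. Au2-C1 is 2.12 Å at the saddle point, against 2.27 Å at the start and 2.06 Å at the end. The angle Au2-C1-C5 reads 103° in the transition state, against 78° at the start and 124° at the end. We finish with the carbon frame and the metal axis. At the start C1-C5 is 1.22 Å, at the transition state 1.25 Å, at the end 1.31 Å. O6-C4 goes from 1.22 Å at the start to 1.23 Å at the saddle point and to 1.28 Å at the end. The angle P3-Au2-C1 is 175° at the saddle and 176° at the end.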